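B: Where on its path does this step reach its top, and how high is that top?

A: Start from the drawing: `Cc1ccc([C:2]#[N+:7][N-:3]/[CH:4]=[CH:5]/C)cc1>>Cc1ccc([C:2]2=[N:7][N:3]=[CH:4][C@H:5]2C)cc1`.

B: What are we looking at?

A: The step drawn here, read from left to right, is a 1,5-electrocyclisation of an N-vinyl nitrile imine.

B: Then read the structures for me. Which bonds have to change?

A: Follow the chain from the aryl ring: C2, N7, N3, C4, C5, then a methyl group. N7 carries the formal positive charge and N3 the formal negative one, and the product is drawn with neither. One bond forms, C2-C5. The product holds a five-membered ring. C2-N7 is drawn triple on the left and double on the right. N3-C4 rises to a double bond, and C4-C5 drops to a single bond.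

B: What sits on the two carbons that have to meet?

A: C2 carries the aryl ring, which has a methyl group para to it. C5 carries a methyl group and one hydrogen.

B: How long is the new bond at the transition state?

A: The optimised structure has C2-C5 measuring 2.40 Å at the transition state. The path ends with C2-C5 measuring 1.51 Å at the product end of the path.

B: And how far has that bond come in electronic terms?

A: By bond order is meant the Wiberg bond order in the IAO basis, by charge the IAO charge, at B3LYP-D3(BJ)/def2-SVP. With that meaning, the saddle point has a C2-C5 bond order of 0.32 at the transition state, and C2-C5 stands at 28% of its change in bond order.

B: What about the bonds that shift along the chain?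

A: Around C4 the saddle point shows an N3-C4 bond order of 1.36 and a C4-C5 bond order of 1.52. Around N7 it shows a C2-N7 bond order of 1.94 and an N3-N7 bond order of 1.35.

B: Does either of the two meeting carbons change its charge on the way?

A: C2 has 0.05 e on C2 at the reactant end of the path and 0.02 e on C2 at the transition state. C5 has -0.20 e on C5 at the reactant end of the path and -0.19 e on C5 at the transition state.

B: Where does that place the saddle point, and does the path pause anywhere?

A: The transition state is early, and along the path the bonds change in one stage.

B: Now the height of that top.

A: Energies are given in free energy (low modes after Grimme, 1 atm) at ωB97M-V/def2-TZVP//B3LYP-D3(BJ)/def2-SVP in the gas phase and a barrier is counted from the reactant at its lowest located minimum, unless something else is named. The calculation gives a barrier that comes to 13.2 kcal/mol above the reactant at its lowest located minimum, in free energy (low modes after Grimme, 1 atm) at ωB97M-V/def2-TZVP//B3LYP-D3(BJ)/def2-SVP in the gas phase.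

B: And where does the step end?

A: For the whole step, from open chain to ring, we have a -45.4 kcal/mol reaction energy between the reactant and the product, each at its lowest located minimum, in free energy (low modes after Grimme, 1 atm) at ωB97M-V/def2-TZVP//B3LYP-D3(BJ)/def2-SVP in the gas phase.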